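`CC(C)[N:9]=[N+:5]=[N-:8].C[C:4]1=[CH:7]C1>>CC(C)[N:9]1[N:5]=[N:8][C@@:4]2(C)C[C@@H:7]12`

`Clc1ccccc1[N:9]=[N+:5]=[N-:8].C[C:4]1=[CH:7]C1>>C[C@@:4]12C[C@@H:7]1[N:9](c1ccccc1Cl)[N:5]=[N:8]2`

One class holds both reactions shown: taken from left to right as drawn, either one is a 1,3-dipolar cycloaddition of an azide to an alkene.

The single change between the two reactions is the group on N9: an isopropyl group in the isopropyl member, a 2-chlorophenyl group in the 2-chlorophenyl member. Each left-hand side holds two molecules. One is the azide, a chain of three nitrogens, N9, N5 and N8, with a positive charge drawn on N5 and a negative charge on N8. The other is the same in both reactions: a three-membered carbon ring with a double bond between C4 and C7 and a methyl group on C4. Each right-hand side holds one molecule, in which N9, N5, N8, C4 and C7 make a five-membered ring that shares C7-C4 with the three-membered ring. The new bonds are N9-C7 and N8-C4, the same two in both reactions. No bond is gone altogether: C7-C4 drops to a single bond, N9-N5 drops to a single bond, and the two drawn charges are gone. The changed group sits on N9, an atom whose bonds change, on both sides of each reaction. It is attached through the central carbon of the isopropyl group and through a ring carbon of the 2-chlorophenyl group; the chlorine stands on the ring carbon next to that one.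

Neither the kind of energy nor the level changes: each number is an electronic reaction energy at B3LYP-D3(BJ)/def2-SVP; the four numbers rest on the structures optimised in the gas phase; reaction energies are ranked with their signs, the more negative being the lower, and not ranked at 1.0 kcal/mol or less apart; either member's reaction energy is a difference between the separate, relaxed molecules of the two sides: right-hand side less left-hand side.

The isopropyl member's reaction energy in the gas phase amounts to -51.7 kcal/mol, the 2-chlorophenyl member's to -52.9 kcal/mol; the difference comes to 1.2 kcal/mol, and the lower value belongs to the 2-chlorophenyl member.

In a conductor-like polarizable continuum model of acetonitrile, -54.0 kcal/mol is computed as the reaction energy of the isopropyl member, -55.1 kcal/mol as that of the 2-chlorophenyl member; the difference comes to 1.1 kcal/mol, and the lower value belongs to the 2-chlorophenyl member.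

Run the 2-chlorophenyl member's reaction forwards and the isopropyl member's backwards, on paper: the energy of that exchange is the 2-chlorophenyl member's reaction energy less the isopropyl member's.

As the medium changes, the isopropyl member's reaction energy shifts by -2.3 kcal/mol, the 2-chlorophenyl member's by -2.2 kcal/mol; the difference was -1.2 kcal/mol and becomes -1.1 kcal/mol: a change of 0.1 kcal/mol.

In this class, where 837 pairs of 758 reactions are counted, 0.5 kcal/mol is the median size of a difference's change, 1.0 kcal/mol that of a reaction energy's shift; in eight pairs out of ten the change is 1.3 kcal/mol or less; 574 pairs can be ranked in the gas phase, and in the conductor-like model of acetonitrile the ranking is unchanged in 505, reversed in 8 and lost, as too close, in 61; this pair was itself counted for the class.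

Given a further pair from this class, the difference in the gas phase is kept as the estimate in the conductor-like model of acetonitrile, with 1.3 kcal/mol either way covering eight cases out of ten; the ranking is kept in 505 of 574 ranked pairs; a difference changes by 0.5 kcal/mol in the median, a reaction energy on its own shifts by 1.0 kcal/mol: at least twice as much; whether the continuum model is right in itself, these counts do not say.

Carried over unchanged, this pair's difference would be off by 0.1 kcal/mol, within the 1.3 kcal/mol allowed; in the gas phase as in the conductor-like model of acetonitrile, the lower reaction energy belongs to the 2-chlorophenyl member.

How often such an estimate holds was counted on some computed cases of the class; for further cases it may hold less often.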